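`FC(F)(F)[C:5]1=[CH:3][C@H:9]2O[C@@H:2]1[CH:8]=[CH:6]2`

The trifluoromethyl group stands on C5, an alkene carbon bonded to the bridgehead carbon C2, while C3, the other end of that alkene, bears one hydrogen and is bonded to the other bridgehead carbon, C9. The reaction as drawn is `FC(F)(F)[C:5]1=[CH:3][C@H:9]2O[C@@H:2]1[CH:8]=[CH:6]2>>FC(F)(F)[c:5]1[cH:3][cH:9]o[cH:2]1.[CH:6]#[CH:8]`. As drawn, from left to right, this step is a retro-Diels-Alder loss of an alkyne from a 7-oxanorbornadiene to a furan. In the reactant, C2 and C9 each bear one hydrogen and are linked by three bridges: a single oxygen atom, the substituted two-carbon unit of C5 and C3, and the unsubstituted two-carbon unit of C8 and C6. Each carbon bridge holds one double bond, C3-C5 in the one and C8-C6 in the other. The oxygen closes two five-membered rings, one through C3 and C5, the other through C6 and C8. C8 and C6 each bear one hydrogen, and C8 is bonded to C2, C6 to C9. Of the reacting atoms, C5 alone carries a substituent other than hydrogen, and the oxygen stands on both bridgeheads. Two bonds break in this step, C9-C6 and C2-C8, and none forms. The unsubstituted bridge leaves as the alkyne `[CH:6]#[CH:8]`: its double bond C8-C6 becomes a triple bond, and each of its carbons keeps one hydrogen. In the ring that stays, C9-C3 rises to a double bond, C5-C2 rises to a double bond, and C3-C5 drops to a single bond. That ring is the furan `FC(F)(F)[c:5]1[cH:3][cH:9]o[cH:2]1`, in which C2, C3 and C9 each bear one hydrogen and C5 bears the trifluoromethyl group. Electronic energies in the gas phase, barriers from the reactant at its lowest located minimum; both levels on geometries from B3LYP-D3(BJ)/def2-SVP. 36.7 kcal/mol at B3LYP-D3(BJ)/def2-SVP, 35.5 kcal/mol at B3LYP-D3(BJ)/def2-TZVP: this step's barrier moves by -1.2 kcal/mol between the two. Of its class 153 steps are computed alike: for them that move has a median of -1.6 kcal/mol, and eight of ten lie between -2.4 kcal/mol and -1.2 kcal/mol: this step lies at the upper edge of that span. The barrier at B3LYP-D3(BJ)/def2-SVP with the class's median added came within 0.8 kcal/mol of the barrier at B3LYP-D3(BJ)/def2-TZVP in eight of ten or more of these steps: allow for as much on a next step of the class. Held against this step: the sum, 35.1 kcal/mol, lies 0.4 kcal/mol from the barrier at B3LYP-D3(BJ)/def2-TZVP, 35.5 kcal/mol: inside the allowance.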